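`C[C:7]1(C)[C:6](=O)[O:9][C@H:1]1c1ccc([N+](=O)[O-])cc1>>C[C:7](C)=[CH:1]c1ccc([N+](=O)[O-])cc1.O=[C:6]=[O:9]`

`C[C:7]1(C)[C:6](=O)[O:9][C@@H:1]1c1ccoc1>>C[C:7](C)=[CH:1]c1ccoc1.O=[C:6]=[O:9]`

As drawn, from left to right, either reaction is a loss of carbon dioxide from a beta-lactone ([2+2] cycloreversion to an alkene).

The core is the same in the 4-nitrophenyl member and the 3-furyl member: a four-membered ring of C1, O9, C6 and C7. C6 is the carbonyl carbon of the ring ester and carries a doubly bonded oxygen outside the ring. C7, next to it, carries two methyl groups. C1 carries one hydrogen and the ring group that gives each member its name, and it is bonded to both O9 and C7. In both reactions two ring bonds break, C7-C6 and C1-O9, and no bond forms between atoms that were apart. Each of the two remaining ring bonds rises to a double bond: C7-C1 and O9-C6.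

The one group that changes stands directly on C1, an atom that loses its bond to O9. In the 4-nitrophenyl member it is a benzene ring joined to C1 by one ring carbon, with a nitro group on the carbon opposite. In the 3-furyl member it is a five-membered furan ring with one ring oxygen, joined to C1 through a carbon one atom removed from that oxygen. The products of both reactions are carbon dioxide, made of C6, O9 and the carbonyl oxygen, and an alkene in which C7 keeps its two methyl groups and C1 keeps its hydrogen and its ring group.

The energies in both media rest on the geometries optimised in the gas phase; for either member a barrier is the height above the reactant at its lowest located minimum; a gap is called only where it is larger than 1.0 kcal/mol; every barrier below is an electronic energy at B3LYP-D3(BJ)/def2-SVP.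

In the gas phase one finds a barrier of 39.2 kcal/mol for the 4-nitrophenyl member and of 32.6 kcal/mol for the 3-furyl member; the 3-furyl member's is the lower by 6.6 kcal/mol.

The 4-nitrophenyl member comes to a barrier of 36.0 kcal/mol in a conductor-like polarizable continuum model of acetonitrile, the 3-furyl member to one of 26.3 kcal/mol: the 3-furyl member has the lower one, by 9.7 kcal/mol.

Set against the gas phase, the conductor-like model of acetonitrile moves the 4-nitrophenyl member's barrier by -3.2 kcal/mol and the 3-furyl member's by -6.3 kcal/mol; the gap, the 3-furyl member's barrier less the 4-nitrophenyl member's, goes from -6.6 kcal/mol to -9.7 kcal/mol: a move of 3.1 kcal/mol.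

Taking the counted pairs of the class together, 196 pairs of 106 reactions, the sizes of the moves have these medians: 4.3 kcal/mol for a barrier, 1.4 kcal/mol for a gap; for eight of ten gaps the move is 3.1 kcal/mol or less; 151 of the pairs have a gap that is called in the gas phase: in the conductor-like model of acetonitrile the order is kept in 140 of these, turned round in none and too close to call in 11; this pair is one of those counted.

With a further pair of the class in view, what the gap is in the gas phase serves as the estimate in the conductor-like model of acetonitrile, and 3.1 kcal/mol is what eight of ten keep within; a single barrier is another matter: its median move, 4.3 kcal/mol, is at least twice the gap's, 1.4 kcal/mol; the 3.1 kcal/mol comes from the spread of the gaps' moves and holds nothing of the error of the continuum model.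

Worked on this pair: a move of 3.1 kcal/mol, within the 3.1 kcal/mol that eight of ten keep; the 3-furyl member has the lower barrier in the gas phase and in the conductor-like model of acetonitrile alike: the order holds.

How often such an estimate holds was counted on some computed cases of the class; for further cases it may hold less often.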